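In `C[C:9]1=[C:10](c2ccccc2F)[O:6][C:7](=[O:5])[C:1]1=[O:3]>>C[C:9]([C:10](c1ccccc1F)=[O:6])=[C:1]=[O:3].[C-:7]#[O+:5]`, with O6-C7 and C7-C1 as the bonds that have to break, which bonds are new and what becomes of the atoms those two held?

The step drawn here, read from left to right, is a loss of carbon monoxide from a furan-2,3-dione to an alpha-oxoketene.

Let us take the left side slowly. The reactant `C[C:9]1=[C:10](c2ccccc2F)[O:6][C:7](=[O:5])[C:1]1=[O:3]` is a five-membered ring of C1, C9, C10, O6 and C7, with O6 as its one ring oxygen. C7 lies between O6 and C1 and carries O5 as a carbonyl oxygen. C1 carries O3 in the same way and is bonded on its other side to C9. C9 bears a methyl group, C10 bears an ortho-fluorophenyl group, and a double bond joins C9 to C10.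

Now cut the two bonds. No pair of atoms that stood apart on the left is joined on the right. C7 leaves the ring with O5, and that pair is the product `[C-:7]#[O+:5]`, carbon monoxide, drawn with a formal negative charge on C7 and a formal positive charge on O5. C7-O5, a double bond in the ring, is drawn there as a triple bond. The other product, `C[C:9](=[C:1]=[O:3])[C:10](=[O:6])c1ccccc1F`, is an open chain. O6 has lost C7 as a partner, and O6-C10 rises to a double bond, with C10 now a ketone carbon holding the ortho-fluorophenyl group. C9-C10 drops to a single bond. C1 has lost C7 as a partner too, and C1-C9 rises to a double bond. In this product C9 is bonded to the methyl carbon, to C10 and to C1, and C1 has two partners, C9 and O3.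

The geometries come from B3LYP-D3(BJ)/def2-SVP and stay the same at both levels; electronic energies in the gas phase are used throughout; by reaction energy is meant the difference between the separate, relaxed molecules of the two sides. This step's reaction energy is 21.5 kcal/mol at B3LYP/def2-SVP and 24.5 kcal/mol at B3LYP-D3(BJ)/def2-SVP: a shift of +3.0 kcal/mol. For this class (350 counted steps), shifts run from +2.6 kcal/mol to +3.2 kcal/mol in eight cases of ten, with a median of +3.0 kcal/mol; among those counted, this step lies inside that span. As to a further step of the class, the class's rule gives its reaction energy at B3LYP-D3(BJ)/def2-SVP as the one at B3LYP/def2-SVP plus 3.0 kcal/mol; the margin is 0.4 kcal/mol (how far the span above reaches from its median); what the margin covers is the shift's spread among the counted steps, not the error of either level. Worked on this step, 21.5 kcal/mol plus 3.0 kcal/mol makes 24.5 kcal/mol: the value at B3LYP-D3(BJ)/def2-SVP, to the tenth. B3LYP-D3(BJ)/def2-SVP puts this step's reaction energy too high: on the same geometries ωB97M-V/def2-TZVP gives +16.6 kcal/mol.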